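In `[CH:9]#[N+:4][S-:6].C/[N:2]=[CH:3]/CC(F)(F)F>>C[N:2]1[CH:9]=[N:4][S:6][C@H:3]1CC(F)(F)F` two bonds have to be made, C9-N2 and S6-C3, and no bond breaks outright. C9-N4 goes from the triple bond as drawn to a double bond, and N2-C3 drops to a single bond. The nitrogen N2 of the imine `C/[N:2]=[CH:3]/CC(F)(F)F` joins the carbon end C9 of `[CH:9]#[N+:4][S-:6]`, and the sulfur end S6 of that same molecule joins C3 of the imine. The formal charges drawn on N4 and S6 are gone in the product `CN1C=NS[C@H]1CC(F)(F)F`. That product is a five-membered ring holding one sulfur, two nitrogens and two carbons.

What differs from member to member? The imine is the same in all five, with a methyl group on N2 and a trifluoroethyl chain on C3. The one change is the group on C9, and that group sits directly on a reacting atom, the carbon that takes up the new bond to N2. The methyl member starts from `C[C:9]#[N+:4][S-:6]`. The cyanomethyl member starts from `N#CC[C:9]#[N+:4][S-:6]`, with its cyano group one carbon away from C9. The difluoromethyl member `FC(F)[C:9]#[N+:4][S-:6]` and the trifluoromethyl member `FC(F)(F)[C:9]#[N+:4][S-:6]` carry their fluorines on the carbon bonded to C9. As drawn, the five fall into three sets: the hydrogen member, with no carbon group on C9; the methyl and cyanomethyl members, with a carbon group free of fluorine; and the two fluorinated members.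

How high is the barrier for each of them? For all energies, the level is ωB97M-V/def2-TZVP//B3LYP-D3(BJ)/def2-SVP in the gas phase and the energies are given in electronic energy, unless something else is named; a barrier is counted from the separated molecules. The five members span a range of 5.1 kcal/mol between the lowest and the highest value of the barrier in electronic energy above the separated molecules at ωB97M-V/def2-TZVP//B3LYP-D3(BJ)/def2-SVP in the gas phase in the series. In rising order of the barrier in electronic energy above the separated molecules at ωB97M-V/def2-TZVP//B3LYP-D3(BJ)/def2-SVP in the gas phase: the cyanomethyl member, -1.0 kcal/mol, and the trifluoromethyl member, -1.0 kcal/mol, about the same; the difluoromethyl member, 0.2 kcal/mol; the methyl member, 2.9 kcal/mol; the hydrogen member, 4.1 kcal/mol.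

Which other quantity changes along with these numbers? The reaction energy is the one to look at next. In rising order of the reaction energy in electronic energy between the separate, relaxed molecules of the two sides at ωB97M-V/def2-TZVP//B3LYP-D3(BJ)/def2-SVP in the gas phase: the trifluoromethyl member, -55.3 kcal/mol, and the difluoromethyl member, -55.2 kcal/mol, about the same; the cyanomethyl member, -53.5 kcal/mol; the hydrogen member, -49.0 kcal/mol; the methyl member, -45.9 kcal/mol. Does the reaction energy go along with the barrier here?

Among the five members, in six of the eight pairs that differ in both, the lower barrier in electronic energy above the separated molecules at ωB97M-V/def2-TZVP//B3LYP-D3(BJ)/def2-SVP in the gas phase goes with the lower reaction energy between the separate, relaxed molecules of the two sides, in the other two with the higher; in one further pair the barrier differs though the reaction energy does not.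

The transition states themselves come next. Charges are IAO charges and bond orders are Wiberg bond orders in the IAO basis, at B3LYP-D3(BJ)/def2-SVP. How far have the two forming bonds come in each member? The transition state is early in all five members. In numbers, the two forming bonds have made 23% of their change in bond order on average at the transition state of the methyl member, and the two forming bonds have made 18% of their change in bond order on average at the transition state of the trifluoromethyl member. Which of the two bonds is further along in the trifluoromethyl member? At the transition state of the trifluoromethyl member, C9-N2 is further along than S6-C3. And how evenly do the two bonds change across the series? In rising order of the synchronicity at the transition state: the trifluoromethyl member, 0.52; the difluoromethyl member, 0.71, and the cyanomethyl member, 0.73, and the hydrogen member, 0.74, about the same; the methyl member, 0.84.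

What does the atom that carries the varied group look like at this point? In rising order of the charge on C9 at the transition state: the hydrogen member, -0.01 e; the trifluoromethyl member, 0.06 e; the difluoromethyl member, 0.10 e; the cyanomethyl member, 0.15 e; the methyl member, 0.18 e. Does the charge on C9 go along with the barrier here?

Among the five members, in five of the nine pairs that differ in both, the lower barrier in electronic energy above the separated molecules at ωB97M-V/def2-TZVP//B3LYP-D3(BJ)/def2-SVP in the gas phase goes with the more positive charge on C9 at the transition state, in the other four with the more negative: the two do not go one way together.

The other atom of that new bond is N2. In rising order of the charge on N2 at the transition state: the methyl member, -0.24 e; the cyanomethyl member, -0.21 e, and the difluoromethyl member, -0.21 e, and the hydrogen member, -0.21 e, about the same; the trifluoromethyl member, -0.18 e.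

How long is the new bond C9-N2 at this point? The optimised structures have C9-N2 at 2.06 Å at the transition state of the methyl member and C9-N2 at 2.01 Å at the transition state of the trifluoromethyl member.

The bond that closes the ring is S6-C3. How long is that distance in each member? In rising order of the length of S6-C3 at the transition state: the methyl member, 2.85 Å; the cyanomethyl member, 2.97 Å, and the hydrogen member, 2.98 Å, and the difluoromethyl member, 3.00 Å, about the same; the trifluoromethyl member, 3.29 Å. Does the S6-C3 distance go along with the barrier here?

Among the five members, in five of the six pairs that differ in both, the lower barrier in electronic energy above the separated molecules at ωB97M-V/def2-TZVP//B3LYP-D3(BJ)/def2-SVP in the gas phase goes with the longer S6-C3 distance at the transition state, in the other one with the shorter; in three further pairs the barrier differs though that distance does not.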